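Which bonds have to be made and broken in `C1CO[B:8]([CH2:3][CH:7]=[CH2:6])O1.FC[CH:9]=[O:2]>>FC[C@@H:9]([CH2:6][CH:7]=[CH2:3])[O:2][B:8]1OCCO1`, and what sits at the reacting atoms?

The step drawn here, read from left to right, is an allylboration of an aldehyde.

Two bonds are new on the product side: C6-C9 forms and B8-O2 forms. One bond is gone: C3-B8 breaks. In the allyl chain, C6-C7 drops to a single bond and C7-C3 rises to a double bond. In the carbonyl group, O2-C9 drops to a single bond.

Two molecules stand on the left. The boron compound is a cyclic boronic ester: B8 belongs to a five-membered ring with two oxygens and two methylene carbons, and it carries the allyl chain. In that chain, C3 is the methylene carbon bonded to B8, C7 is the middle carbon and C6 is the terminal methylene carbon. The partner is fluoroacetaldehyde: C9 is the carbonyl carbon, O2 is its oxygen, and C9 carries one hydrogen and a fluoromethyl group.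

One molecule stands on the right, a cyclic borate ester. O2 links C9 to B8, which is bonded to three oxygens. C9 carries hydrogen, the fluoromethyl group, O2 and C6, and it is drawn with a defined configuration. The allyl chain is bonded through C6 here, and C3 is its terminal methylene carbon.

The geometries come from B3LYP-D3(BJ)/def2-SVP and stay the same at both levels; all energies are electronic energies in the gas phase; by reaction energy is meant the difference between the separate, relaxed molecules of the two sides.

For this step the calculation gives a reaction energy of -41.7 kcal/mol at B3LYP/def2-SVP and of -47.8 kcal/mol at B3LYP-D3(BJ)/def2-SVP; that is a shift of -6.1 kcal/mol.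

Within the class, over 98 counted steps, the same change of level shifts the reaction energy by -5.9 kcal/mol in the median, by -7.0 kcal/mol to -4.7 kcal/mol in eight of ten; this step is among those counted and lies inside that span.

As to a further step of the class, take 5.9 kcal/mol off its reaction energy at B3LYP/def2-SVP to estimate the one at B3LYP-D3(BJ)/def2-SVP, with a margin of 1.2 kcal/mol (how far the span above reaches from its median); that margin is on the change of level alone.

For this step the rule yields -41.7 kcal/mol less 5.9 kcal/mol, that is -47.6 kcal/mol, where B3LYP-D3(BJ)/def2-SVP gives -47.8 kcal/mol; the difference, 0.2 kcal/mol, is inside the margin.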